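`C/[C:3](=[C:5](\N)[C-:2](C)C)[NH+:4]=[CH2:7]`

The bond to make is C2-C7 and the bond to take down is C7-N4, and the reaction that holds them is `C/[C:3](=[C:5](\N)[C-:2](C)C)[NH+:4]=[CH2:7]>>C[C:3]1=[C:5](N)[C:2](C)(C)[CH2:7][NH:4]1`. No bond on the list breaks outright. Both sides hold the same atoms, so nothing enters or leaves.

I read the left side atom by atom. C3 carries a methyl group, a double bond to C5 and a single bond to N4. N4 carries one hydrogen and the formal positive charge, and it has a double bond to the methylene end, C7. C5 carries the amino group and a single bond to C2. C2 carries two methyl groups and the formal negative charge. So the two charges stand at N4 and C2, in one open chain: C2, C5, C3, N4, C7.

Now the right side. It has a five-membered ring and no formal charge. I walk the ring: C2 to C5, C5 to C3, C3 to N4, N4 to C7, C7 back to C2. C2-C7 forms, so C2 ends with four carbon neighbours. C7-N4 drops to a single bond, so N4 is neutral on the right. C5-C3 is drawn double on both sides, and C2-C5 is drawn single on both sides. I note that and move on.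

What is open? How many stages does the path take from left to right? Where on the path does the transition state lie? How high is it? At which point is C2-C7 half changed? How far does the energy end up from where it started?

I need terms for the energies: barriers are counted from the minimum at the reactant end of the path; unless something else is named they are given in electronic energy, in the gas phase, at B3LYP-D3(BJ)/def2-SVP. I need terms for the bonds too: charges are IAO charges and bond orders are Wiberg bond orders in the IAO basis.

I start at the reactant side. The gap to watch is the one between C2 and C7, the pair that has to join. 1% into the stretch of the path in which the bonds change, the electronic energy at B3LYP-D3(BJ)/def2-SVP in the gas phase stands at 5.2 kcal/mol above the minimum at the reactant end of the path; C2-C7 is 3.05 Å long (bond order 0.13).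

Next I go to the top of the climb. Where on the path does it lie? The transition state lies at 44% of the stretch of the path in which the bonds change. Judged by how far the bond changes have come, the transition state is early.

Now the height of that point. The calculation gives a barrier of 12.2 kcal/mol in electronic energy above the minimum at the reactant end of the path at B3LYP-D3(BJ)/def2-SVP in the gas phase. Beside it I set a barrier of 12.0 kcal/mol in electronic energy above the minimum at the reactant end of the path at ωB97M-V/def2-TZVP//B3LYP-D3(BJ)/def2-SVP in the gas phase.

Next, the shape of the path. How many stages are there? The path runs in one stage. And the new bond, at which point is it half changed? C2-C7 is half changed at 59% of the stretch of the path in which the bonds change.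

I go on past the top and keep my eye on the same pair of atoms, C2 and C7. 75% into the stretch of the path in which the bonds change, the electronic energy at B3LYP-D3(BJ)/def2-SVP in the gas phase stands at 0.6 kcal/mol above the minimum at the reactant end of the path; C2-C7 is 2.07 Å long (bond order 0.74). At 75% of that stretch the path is not yet at its end: the energy there lies 39.0 kcal/mol above the minimum at the product end of the path. For the whole step I have a reaction energy in electronic energy between the minima at the two ends of the path at B3LYP-D3(BJ)/def2-SVP in the gas phase that comes to -38.4 kcal/mol.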